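In the step `C=C/[CH:3]=[N+:8](/C)[O-:9].FC(F)[C:4]#[CH:2]>>C=C[C@@H:3]1[N:8](C)[O:9][C:4](C(F)F)=[CH:2]1`, which bonds change between the labelled atoms, and what margin belongs on the barrier of a further reaction of the same class?

C3 bears a vinyl group and one hydrogen and stands in a double bond to N8. N8 bears a methyl group and O9, with a formal positive charge on N8 and a formal negative charge on O9. In the alkyne, C4 bears a difluoromethyl group, C2 bears one hydrogen, and a triple bond joins these two carbons.

The step drawn here, read from left to right, is a 1,3-dipolar cycloaddition of a nitrone to an alkyne.

The reacting atoms of the nitrone are C3, N8 and O9, a chain of three atoms with C3 and O9 at its ends. The reacting atoms of the alkyne are C2 and C4. Two bonds form: C3-C2 joins the vinyl-bearing carbon of the nitrone to the hydrogen-bearing carbon of the alkyne, and O9-C4 joins the oxygen of the nitrone to the carbon that bears the difluoromethyl group. As drawn, no bond breaks. C3-N8 drops to a single bond, and C2-C4 drops to a double bond. The vinyl double bond stays as drawn, and the methyl and difluoromethyl groups stay on their atoms. What is new in the product is a five-membered ring of C3, N8, O9, C4 and C2, in which neutral nitrogen and neutral oxygen stand side by side. C3 now bears four single bonds, to the vinyl group, hydrogen, N8 and C2, and is drawn with one configuration.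

Counted from the separated molecules; in this class two molecules meet at the saddle point; all at B3LYP-D3(BJ)/def2-SVP in the gas phase, the geometries and harmonic frequencies too. Vibrations keep half a quantum each even at absolute zero: the zero-point energy; its change on the way to the saddle point goes into the barrier. A correction of +0.9 kcal/mol leads from 7.1 kcal/mol in electronic energy to 8.0 kcal/mol with zero-point energy. 203 reactions of the class are counted: their median correction is +1.1 kcal/mol, and four of five run from +0.8 kcal/mol to +1.4 kcal/mol. What to try on a further reaction of the class: add 1.1 kcal/mol, allow a margin of 0.3 kcal/mol; at least four cases in five stayed inside that. Here: 7.1 kcal/mol plus 1.1 kcal/mol makes 8.2 kcal/mol, against 8.0 kcal/mol computed: 0.2 kcal/mol apart, inside the margin.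

How often such an estimate holds was counted on some computed cases of the class; for further cases it may hold less often.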